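`O=[S@:4]1[CH2:3][CH:5]=[CH:2][C@@H:1](c2ccc(F)cc2)[O:6]1>>O=[S:4]=[O:6].Fc1ccc(/[CH:1]=[CH:2]/[CH:5]=[CH2:3])cc1`

`O=[N+]([O-])c1cccc([C@H:1]2[CH:2]=[CH:5][CH2:3][S@@:4](=O)[O:6]2)c1>>O=[N+]([O-])c1cccc(/[CH:1]=[CH:2]/[CH:5]=[CH2:3])c1.O=[S:4]=[O:6]`

The two reactions drawn here belong to one class: read from left to right, each is a retro-hetero-Diels-Alder loss of sulfur dioxide from a sultine to a diene.

What stays the same in both reactions is the reacting core, a six-membered sultine ring. Going round the ring from the carbon that bears the aryl group, C1 is joined to C2, C2 is double-bonded to C5, C5 is joined to the methylene carbon C3, C3 is joined to the sulfur S4, S4 is joined to the ring oxygen O6, and O6 is bonded back to C1. S4 also carries an exocyclic oxygen, which is unlabelled and stays on sulfur. C1 bears one hydrogen besides the aryl group, and C3 bears two.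

In the 4-fluorophenyl member and the 3-nitrophenyl member alike, two bonds break, C3-S4 and C1-O6, and no bond forms. Within the carbon chain, C5-C2 drops to a single bond, while C3-C5 and C2-C1 each rise to a double bond. O6-S4 gains double-bond character.

The one group that is changed is the aryl group on C1, and C1 is an atom that loses a bond. In the 4-fluorophenyl member the aryl ring carries fluorine para to the carbon attached to C1; in the 3-nitrophenyl member it carries a nitro group meta to that carbon. Each of these substituents stands on the aryl ring, off the reacting atoms.

Each reaction gives sulfur dioxide, made up of S4, O6 and the exocyclic oxygen, and an open-chain diene whose carbons run C1, C2, C5, C3, with the aryl group on C1 at one end and a methylene end at C3.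

The numbers compared are electronic energies in the gas phase; which barrier is the lower is said only for gaps over 1.0 kcal/mol; the zero of both barriers is the reactant at its lowest located minimum; the geometries come from B3LYP-D3(BJ)/def2-SVP for both levels. The 4-fluorophenyl member's barrier stands at 16.2 kcal/mol and the 3-nitrophenyl member's at 17.2 kcal/mol at B3LYP-D3(BJ)/def2-SVP; with 1.0 kcal/mol between the two, the barriers are too close to call. The barriers at B3LYP-D3(BJ)/def2-TZVP are 10.6 kcal/mol for the 4-fluorophenyl member and 11.9 kcal/mol for the 3-nitrophenyl member, a gap of 1.3 kcal/mol with the 4-fluorophenyl member as the lower. The 4-fluorophenyl member's barrier moves by -5.6 kcal/mol from B3LYP-D3(BJ)/def2-SVP to B3LYP-D3(BJ)/def2-TZVP, the 3-nitrophenyl member's by -5.3 kcal/mol; the 3-nitrophenyl member's barrier less the 4-fluorophenyl member's makes a gap of +1.0 kcal/mol before the change and of +1.3 kcal/mol after, a move of 0.3 kcal/mol. Across 240 counted pairs of 221 reactions in this class, the median size of a barrier's move is 4.4 kcal/mol, that of a gap's move 0.3 kcal/mol; 1.0 kcal/mol or less is the move of eight gaps in ten; of the 117 pairs whose gap is called at B3LYP-D3(BJ)/def2-SVP, the order at B3LYP-D3(BJ)/def2-TZVP is the same in 105, the reverse in none and too close to call in 12; this pair is one of those counted. As for a further pair of this class, the gap at B3LYP-D3(BJ)/def2-SVP carries over to B3LYP-D3(BJ)/def2-TZVP as it is, within 1.0 kcal/mol in eight cases of ten; a barrier by itself moves by 4.4 kcal/mol in the median, at least twice as far as a gap (0.3 kcal/mol); the 1.0 kcal/mol comes from the spread of the gaps' moves and says nothing of the error of either level. For this pair the gap's move is 0.3 kcal/mol: within the 1.0 kcal/mol that covers eight cases of ten; too close to call at B3LYP-D3(BJ)/def2-SVP, the pair's order is called at B3LYP-D3(BJ)/def2-TZVP: the 4-fluorophenyl member has the lower barrier.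

How often such an estimate holds was counted on some computed cases of the class; for further cases it may hold less often.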